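Look at this step with me: `CS[C:7](=[S:5])[O:8][C@@H:6](C)[CH2:3]Cc1cccnc1>>CS[C:7]([SH:5])=[O:8].C/[CH:6]=[CH:3]\Cc1cccnc1`.

The step drawn here, read from left to right, is a Chugaev elimination.

The forecaster pictured one cyclic transition state for the whole change, with the thiocarbonyl sulfur S5 reaching for H3. Now read the drawing for yourself. Begin on the left. C6 carries a methyl group and O8, and its neighbour C3 carries H3 and a methylene group leading to the pyridine ring. O8 is joined to C7, which also bears S5 and the methylthio group. In the drawing, H3-S5 forms, and H3-C3 and C6-O8 break. C3-C6 rises to a double bond, O8-C7 rises to a double bond and C7-S5 drops to a single bond.

So how high would the barrier be? The forecaster reasoned that the thiocarbonyl sulfur would be a soft, polarizable and fairly basic acceptor for hydrogen. It argued that the methyl group and the incipient alkene would stabilize a partial positive charge on C6. The forecaster judged that the pyridylmethyl group would give only weak inductive help to hydrogen removal. The forecaster concluded that the barrier would sit somewhat below that of a primary case.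

And what would the geometry look like? The forecaster expected the hydrogen to stand about midway, with H3-C3 stretched and H3-S5 still long. The forecaster reasoned that sulfur would form a long bond to hydrogen. The forecaster concluded that the transition state would be central.

Now turn to the calculation, and take it bond by bond. Start at the carbon that gives up the hydrogen. The optimised structure has H3-C3 measuring 1.10 Å at the reactant end of the path and H3-C3 measuring 1.27 Å at the transition state. The forecast of 1.35 Å for H3-C3 turned out 0.08 Å too long, which counts as a hit.

Where does the hydrogen's new partner stand? At the saddle point you find H3-S5 measuring 1.78 Å. The forecast of 1.72 Å for H3-S5 turned out 0.06 Å too short, which counts as a hit. At the other end of the path comes H3-S5 measuring 1.35 Å at the product end of the path.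

And the bond to oxygen? Here the calculation has C6-O8 measuring 1.45 Å at the reactant end of the path and C6-O8 measuring 2.21 Å at the transition state.

Turn now from lengths to bond orders. By bond order is meant the Wiberg bond order in the IAO basis, by charge the IAO charge, at B3LYP-D3(BJ)/def2-SVP. The three bonds drawn as forming or breaking show H3-S5 with a bond order of 0.35 at the transition state, H3-C3 with a bond order of 0.55 and C6-O8 with a bond order of 0.22. Around them stand C3-C6 with a bond order of 1.36, O8-C7 with a bond order of 1.58 and C7-S5 with a bond order of 1.22.

How far has each bond come? H3-S5 has covered 36% of the way to its product bond order, and H3-C3 has covered 42% of the way to its product bond order. C6-O8 has covered 75% of the way to its product bond order. On average the three forming and breaking bonds stand at 51% of their change in bond order, and the three come with a synchronicity of 0.76 at the transition state. As for the look of the saddle point, the blind forecast that the transition state would be central holds: this is a central transition state.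

What about the sequence within it? Along the path H3-S5 lags behind C6-O8, and along the path C6-O8 changes before H3-C3. Along the path H3-C3 and H3-S5 change together. The path has a single stage.

What does all this cost? Here the level is ωB97M-V/def2-TZVP//B3LYP-D3(BJ)/def2-SVP in the gas phase, energies are told in electronic energy with zero-point energy and a barrier is measured from the reactant at its lowest located minimum, save where something else is named. The overall change comes with a reaction energy of 11.6 kcal/mol at ωB97M-V/def2-TZVP//B3LYP-D3(BJ)/def2-SVP in the gas phase, in electronic energy with zero-point energy, between the separate, relaxed molecules of the two sides.

What happens once a continuum surrounds the molecule? At B3LYP-D3(BJ)/def2-SVP, in electronic energy, a conductor-like polarizable continuum model of toluene in place of the gas phase lowers the barrier, counted from the reactant at its lowest located minimum, by 1.4 kcal/mol. At B3LYP-D3(BJ)/def2-SVP, in electronic energy, a conductor-like polarizable continuum model of acetonitrile in place of the gas phase lowers the barrier, counted from the reactant at its lowest located minimum, by 2.8 kcal/mol.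

And the barrier itself, back in the isolated molecule? The barrier in electronic energy with zero-point energy above the reactant at its lowest located minimum in the gas phase, always with the saddle point and the minima on both sides as optimised at B3LYP-D3(BJ)/def2-SVP, comes to 33.3 kcal/mol at B3LYP-D3(BJ)/def2-SVP, 34.5 kcal/mol at B3LYP-D3(BJ)/6-31G(d), 36.9 kcal/mol at ωB97X-D/6-311+G(d,p), 37.9 kcal/mol at ωB97X-D/def2-TZVP and 40.3 kcal/mol at ωB97M-V/def2-TZVP. The blind forecast of 33.0 kcal/mol for the barrier in electronic energy with zero-point energy above the reactant at its lowest located minimum at ωB97M-V/def2-TZVP//B3LYP-D3(BJ)/def2-SVP in the gas phase turned out 7.3 kcal/mol too low.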